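`COc1ccc([C:5]#[N+:8][N-:1]C)cc1.OC[C:4]#[CH:7]`

Two bonds have to be made, C5-C7 and N1-C4, in the step `COc1ccc([C:5]#[N+:8][N-:1]C)cc1.OC[C:4]#[CH:7]>>COc1ccc(-[c:5]2[n:8][n:1](C)[c:4](CO)[cH:7]2)cc1`. The step drawn here, read from left to right, is a 1,3-dipolar cycloaddition of a nitrile imine to an alkyne.

Read the left side atom by atom. C5 carries a benzene ring with a methoxy group opposite it, and C5-N8 is drawn as a triple bond. N8 bears the formal positive charge. N1, joined to N8, bears the formal negative charge and a methyl group. The second reactant holds C7-C4, also drawn as a triple bond. C7 is the terminal carbon and carries a hydrogen, while C4 carries the hydroxymethyl group.

The new bonds join C5, at one end of the chain of three atoms, to C7, and N1, at the other end of that chain, to C4. The hydroxymethyl group thus comes to stand on the ring carbon next to the methylated nitrogen, and the benzene ring on the carbon next to the other nitrogen. The product on the right holds a five-membered ring with two adjacent nitrogen atoms. C5-N8 and C7-C4 stand in that ring.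

Energies and bond orders come next. The setting, unless another is named: electronic energy, B3LYP-D3(BJ)/def2-SVP, the gas phase; a barrier is measured from the complex of the two partners. By bond order is meant the Wiberg bond order in the IAO basis.

How far apart do C5 and C7, and N1 and C4, stand near the reactant end of the stretch? At 2% of the stretch of the path in which the bonds change the electronic energy at B3LYP-D3(BJ)/def2-SVP in the gas phase is 7.1 kcal/mol above the complex of the two partners, with C5-C7 at 2.54 Å (bond order 0.08), N1-C4 at 2.75 Å (0.06).

Where does the transition state lie? 20% of the stretch of the path in which the bonds change lies before the transition state.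

How high is that saddle point? The climb comes out as a 9.9 kcal/mol barrier above the complex of the two partners, in electronic energy at B3LYP-D3(BJ)/def2-SVP in the gas phase. Beside it stands a 12.4 kcal/mol barrier above the complex of the two partners, in electronic energy at ωB97M-V/def2-TZVP//B3LYP-D3(BJ)/def2-SVP in the gas phase.

How far have the two forming bonds changed in bond order at the transition state? At the transition state the two forming bonds stand, on average, at 16% of their change in bond order; under 40% counts as early and over 60% as late, so it is early; the per cent of the stretch measures something else, the place on the way. The path runs in one stage.

What has become of C5-C7 and N1-C4 toward the close of the stretch? At 97% of the stretch of the path in which the bonds change the electronic energy at B3LYP-D3(BJ)/def2-SVP in the gas phase is 85.0 kcal/mol below the complex of the two partners, with C5-C7 at 1.45 Å (bond order 1.23), N1-C4 at 1.43 Å (1.16). From the point at 97% of that stretch the energy has 16.6 kcal/mol yet to fall to the minimum at the product end of the path. The calculation gives a reaction energy between the minima at the two ends of the path, in electronic energy at B3LYP-D3(BJ)/def2-SVP in the gas phase that comes to -101.6 kcal/mol.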